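`C[N:5]1[C:8](=[O:2])[C:9](=O)[C:1](Cl)=[C:7]1c1ccccc1Cl`

Drawing first. The five-membered ring runs N5, C8, C9, C1, C7. N5 carries a methyl group, C8 and C9 each carry a carbonyl oxygen (O2 on C8), C1 carries a chlorine and C7 carries a chlorophenyl ring. C8 sits between the ring nitrogen and the second carbonyl carbon. The step as drawn: `C[N:5]1[C:8](=[O:2])[C:9](=O)[C:1](Cl)=[C:7]1c1ccccc1Cl>>C/[N:5]=[C:7](\c1ccccc1Cl)[C:1](Cl)=[C:9]=O.[C-:8]#[O+:2]`. As drawn, from left to right, this step is a loss of carbon monoxide from a pyrrole-2,3-dione to an imidoylketene. N5-C8 and C8-C9 break, so C8 leaves with O2 as `[C-]#[O+]`. What stays behind is the open chain `C/[N:5]=[C:7](/[C:1](Cl)=[C:9]=O)c1ccccc1Cl`. In it N5-C7 rises to a double bond, C1-C7 drops to a single bond and C9-C1 rises to a double bond, while in the carbon monoxide C8-O2 rises to a triple bond.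

From these structures the forecaster reasoned that C8-C9 would be a weak link, since it joins two carbonyl carbons. It reasoned that delocalization of the nitrogen lone pair into the C8 carbonyl would reinforce N5-C8. The forecaster expected C8-C9 to stretch first and most, with N5-C8 giving way afterward as the lone pair swings into the new imine bond. That sequence should give a single transition state on a path with two recognizable stages. The forecaster expected that transition state to sit midway along the path, since the ring would have to open partly before the nitrogen bond lets go. The forecaster argued that the gain of an extended conjugated system would keep the barrier down for a bond-breaking fragmentation.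

Now the path itself, from the reactant end. Bond orders are Wiberg bond orders in the IAO basis. Energies are given in electronic energy at B3LYP-D3(BJ)/def2-SVP in the gas phase, unless something else is named, and a barrier is counted from the minimum at the reactant end of the path.

Look at C8 and its two bonds: at 3% of the stretch of the path in which the bonds change the electronic energy at B3LYP-D3(BJ)/def2-SVP in the gas phase is 9.9 kcal/mol above the minimum at the reactant end of the path, with N5-C8 at 1.42 Å (bond order 1.09), C8-C9 at 1.72 Å (0.77). Then N5-C8 and C8-C9 again: at 50% of that stretch the energy is 48.6 kcal/mol, with N5-C8 at 2.02 Å (bond order 0.38), C8-C9 at 2.16 Å (0.34). At 50% of that stretch the path is not yet at its end: the energy there lies 6.7 kcal/mol above the minimum at the product end of the path. The calculation then gives a reaction energy in electronic energy between the minima at the two ends of the path at B3LYP-D3(BJ)/def2-SVP in the gas phase that comes to 41.9 kcal/mol.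

Where does the transition state lie? The transition state comes at 62% of the stretch of the path in which the bonds change. The blind forecast that the transition state would be central does not hold: the two breaking bonds have made 77% of their change in bond order at the transition state, on average: by that measure (under 40% early, over 60% late) it is late; where it lies on the way, in per cent of the stretch, is another measure.

In what order do N5-C8 and C8-C9 change? N5-C8 reaches half of its change at 37% of the stretch of the path in which the bonds change, and C8-C9 reaches half of its change at 43% of that stretch. The blind forecast that C8-C9 would change before N5-C8 along the path meets numbers that point both ways: C8-C9 is the more stretched bond early on, but these halfway points lean against the forecast and put N5-C8 ahead, though not by enough on every measure for a firm call. As for the shape of the path, the forecast that the path would run in two stages does not hold: the path runs in one stage.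

How high is the barrier? The calculation arrives at a barrier of 47.3 kcal/mol in electronic energy above the minimum at the reactant end of the path at ωB97M-V/def2-TZVP//B3LYP-D3(BJ)/def2-SVP in the gas phase, next to a barrier of 49.6 kcal/mol in electronic energy above the minimum at the reactant end of the path at B3LYP-D3(BJ)/def2-SVP in the gas phase. The blind forecast of 34.0 kcal/mol for the barrier in electronic energy above the minimum at the reactant end of the path at B3LYP-D3(BJ)/def2-SVP in the gas phase was 15.6 kcal/mol too low. On the same geometries the more reliable ωB97M-V/def2-TZVP gives this step a reaction energy of +33.6 kcal/mol.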